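`O=C(C(F)(F)F)[C:8]#[N+:4][S-:5].C1C[C:3](=[O:1])CCO1`

Which bonds have to be made and broken between C8, N4, S5, C3 and O1? Read them off the drawing: `O=C(C(F)(F)F)[C:8]#[N+:4][S-:5].C1C[C:3](=[O:1])CCO1>>O=C(C(F)(F)F)[C:8]1=[N:4][S:5][O:1][C:3]12CCOCC2`

The step drawn here, read from left to right, is a 1,3-dipolar cycloaddition of a nitrile sulfide to a carbonyl group. This way round is one of two ways in which these two partners could add; calculation alone does not settle which way such partners take in an experiment.

Two bonds form, C8-C3 and S5-O1, and neither has a counterpart on the left. What is lost, then? No pair of atoms comes apart: C8-N4, a triple bond on the left, is a double bond on the right, and C3-O1 drops to a single bond.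

What are the two molecules? The first is a chain: a trifluoromethyl group on a ketone carbon, that carbon on C8, C8 on N4, and N4 on the terminal S5. As drawn, N4 carries a formal positive charge and S5 a formal negative one. Its partner is a saturated six-membered ring of five carbons and one oxygen. C3 is the ring carbon three bonds from that ring oxygen either way round, it holds O1 as a ketone oxygen, and a methylene group stands on each side of it.

And the right side? It is one molecule with no formal charges. It holds a new five-membered ring, whose atoms in sequence are C8, N4, S5, O1 and C3. Where do the two rings meet? At C3 alone, a spiro centre that carries O1, C8 and two ring methylene groups. C8 bears the trifluoroacetyl group, and S5 has N4 and O1 as its two neighbours.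

The two levels differ in how the energy is computed, not in the structures: the geometries are those of B3LYP-D3(BJ)/def2-SVP; by reaction energy is meant the difference between the separate, relaxed molecules of the two sides; all energies are electronic energies in the gas phase. This step's reaction energy is -21.0 kcal/mol at B3LYP-D3(BJ)/def2-SVP and -33.8 kcal/mol at ωB97M-V/def2-TZVP, a shift of -12.8 kcal/mol. Within the class, over 63 counted steps, the shift has its median at -8.3 kcal/mol; -10.0 kcal/mol to -6.9 kcal/mol holds eight of ten; this step is not among those counted; it lies under that span. For a further step in this class, the estimate of the reaction energy at ωB97M-V/def2-TZVP is the value at B3LYP-D3(BJ)/def2-SVP less 8.3 kcal/mol; 1.7 kcal/mol is the margin, that span's farthest reach from its median; the margin is on the shift between the two levels alone, not on how accurate either level is. On this step: -21.0 kcal/mol less 8.3 kcal/mol gives -29.3 kcal/mol; the value computed at ωB97M-V/def2-TZVP is -33.8 kcal/mol, 4.5 kcal/mol away, outside the margin.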